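`C[C@@H:9]1[C:7](F)=[CH:1][CH2:4][S:3]1(=O)=O`

I start with what is drawn. The ring of the reactant has five members. Four are carbon and one is sulfur. The sulfur, S3, carries two oxo oxygens and is bonded to C9 and to C4. C9 bears a methyl group and one hydrogen. C7, next to C9, bears a fluorine. The methyl group and the fluorine therefore sit on neighbouring ring atoms. C7 is joined to C1 by the ring double bond. C1 bears one hydrogen and sits between C7 and C4. C4 is a plain methylene, and it closes the ring back to S3. So the two carbons on sulfur differ: one has a methyl group and the other has none.

The step drawn here, read from left to right, is a cheletropic loss of sulfur dioxide from a 3-sulfolene to a diene.

The step as labelled is `C[C@@H:9]1[C:7](F)=[CH:1][CH2:4][S:3]1(=O)=O>>C/[CH:9]=[C:7](\F)[CH:1]=[CH2:4].O=[S:3]=O`. I write down what must change. C9-S3 breaks. C4-S3 breaks. C9-C7 rises to a double bond. C1-C4 rises to a double bond. C7-C1 drops to a single bond. That leaves sulfur dioxide on one side and a diene on the other. The fluorine stays on C7 and the methyl group stays on C9.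

What should one expect from these structures? The forecaster reasoned that the step would pass through one saddle point with no intermediate. The forecaster argued that the two carbon-sulfur bonds would be unequal. It expected C9-S3 to change before C4-S3 because the methyl group on C9 should stabilise that carbon as the bond opens. The fluorine on C7 should have no direct say in that order. The forecaster reasoned that the two lost carbon-sulfur bonds would be repaid only in part by the conjugation of the diene and the opening of the ring. It expected the step to run uphill in electronic energy. It judged the barrier from that balance and expected the methyl group to lower it slightly. The forecaster concluded that an uphill step would put the transition state past the midpoint. It pictured that saddle point as late, with both carbon-sulfur bonds stretched and the diene largely formed.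

Now I walk the path. I want three things from it: where the saddle point lies, how high the barrier is, and how the two carbon-sulfur bonds go. Before any energy I fix the convention: the level is B3LYP-D3(BJ)/def2-SVP in the gas phase and the energies are given in electronic energy, unless something else is named; a barrier is counted from the minimum at the reactant end of the path. For the bonds I note that charges are IAO charges and bond orders are Wiberg bond orders in the IAO basis.

I take a point on the way up. I look at the two carbon-sulfur bonds there and at the energy. 26% into the stretch of the path in which the bonds change, the electronic energy at B3LYP-D3(BJ)/def2-SVP in the gas phase stands at 13.8 kcal/mol above the minimum at the reactant end of the path; C9-S3 is 2.02 Å long (bond order 0.58), C4-S3 is 2.14 Å long (0.53).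

Where does the saddle point lie? The transition state comes at 46% of the stretch of the path in which the bonds change. The blind forecast that the transition state would be late does not hold: judged by how far the bond changes have come, the transition state is central.

How high is the barrier? The climb comes out as an 18.4 kcal/mol barrier in electronic energy above the minimum at the reactant end of the path at B3LYP-D3(BJ)/def2-SVP in the gas phase. Right beside that comes a 31.9 kcal/mol barrier in electronic energy above the minimum at the reactant end of the path at ωB97M-V/def2-TZVP//B3LYP-D3(BJ)/def2-SVP in the gas phase. The blind forecast of 34.0 kcal/mol for the barrier in electronic energy above the minimum at the reactant end of the path at B3LYP-D3(BJ)/def2-SVP in the gas phase came out 15.6 kcal/mol too high.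

Do the two carbon-sulfur bonds go together or one after the other? I check the midpoint of each change. C9-S3 is half changed at 48% of the stretch of the path in which the bonds change. C4-S3 is half changed at 40% of that stretch. Turning to the sequence, the blind forecast that C9-S3 would change before C4-S3 along the path has the numbers leaning against it: they put C4-S3 ahead, though not by enough on every measure for a firm call.

How many stages does the path have? The forecast that the path would run in one stage holds: the path runs in one stage.

I go on past the saddle point to the close of the stretch. The same two bonds are what I read there. 100% into the stretch of the path in which the bonds change, the electronic energy at B3LYP-D3(BJ)/def2-SVP in the gas phase stands at 5.2 kcal/mol above the minimum at the reactant end of the path; C9-S3 is 2.69 Å long (bond order 0.09), C4-S3 is 3.02 Å long (0.03). The point at 100% of that stretch is not the path's end: its energy stands 5.7 kcal/mol above the minimum at the product end of the path. The calculation gives a reaction energy of -0.5 kcal/mol in electronic energy between the minima at the two ends of the path at B3LYP-D3(BJ)/def2-SVP in the gas phase. For steps of this kind the more reliable ωB97M-V/def2-TZVP puts the reaction energy about 13 kcal/mol higher than B3LYP-D3(BJ)/def2-SVP does, which would make it about +12 kcal/mol for this step. In electronic energy the step is therefore uphill, not downhill.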